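Bonds to track in `C[S@:5](=O)Cc1ccccc1.C[C:4](=[O:3])[O:1][OH:9]>>C[S@:5](=O)(Cc1ccccc1)=[O:9].C[C:4]([OH:3])=[O:1]`: S5-O9 forms, H9-O3 forms, O9-H9 breaks and O9-O1 breaks. The step drawn here, read from left to right, is an oxidation of a sulfoxide to a sulfone by a peracid.

Reading the left side: S5 carries a methyl group, a benzyl group and one oxygen, and on the right it holds a further oxygen, O9. On the peracid, O9 is bonded to O1 and to H9, and it gives up both of these neighbours. O9 goes to sulfur, while H9 goes to O3, the carbonyl oxygen of the peracid. C4-O3 drops to a single bond and O1-C4 gains double-bond character, so the peracid leaves as the acid, with the former H9 on O3.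

Note for later: the saddle point and the minima on both sides were optimised at B3LYP-D3(BJ)/def2-SVP, and every other level here is a single point on those geometries. Open questions: how high is the barrier at the geometry's own level, what does each other level give for this same saddle point, and how far does each of those numbers stand from the geometry's own?

Convention for the energies: barriers are counted from the separated molecules; unless something else is named they are given in electronic energy, in the gas phase, at B3LYP-D3(BJ)/def2-SVP.

Start with the geometry's own numbers: the calculation has a 5.1 kcal/mol barrier in electronic energy above the separated molecules at B3LYP-D3(BJ)/def2-SVP in the gas phase. The next level keeps the basis set, and its single point gives a 10.6 kcal/mol barrier in electronic energy above the separated molecules at B3LYP/def2-SVP//B3LYP-D3(BJ)/def2-SVP in the gas phase. The one after that changes the basis set, and there the computed value is a 3.9 kcal/mol barrier in electronic energy above the separated molecules at B3LYP-D3(BJ)/6-31G(d)//B3LYP-D3(BJ)/def2-SVP in the gas phase. Two levels remain, each with a functional name of its own. One of them comes out with a 17.4 kcal/mol barrier in electronic energy above the separated molecules at ωB97M-V/def2-TZVP//B3LYP-D3(BJ)/def2-SVP in the gas phase. The other comes out with a 16.7 kcal/mol barrier in electronic energy above the separated molecules at ωB97X-D/def2-TZVP//B3LYP-D3(BJ)/def2-SVP in the gas phase.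

Now the other end of the step: how much energy separates the two sides? Taking the levels in the same order, the geometry's own numbers give a reaction energy of -53.2 kcal/mol in electronic energy between the separate, relaxed molecules of the two sides at B3LYP-D3(BJ)/def2-SVP in the gas phase. Next comes a reaction energy of -52.5 kcal/mol in electronic energy between the separate, relaxed molecules of the two sides at B3LYP/def2-SVP//B3LYP-D3(BJ)/def2-SVP in the gas phase, and then a reaction energy of -55.6 kcal/mol in electronic energy between the separate, relaxed molecules of the two sides at B3LYP-D3(BJ)/6-31G(d)//B3LYP-D3(BJ)/def2-SVP in the gas phase. The remaining pair has a reaction energy of -71.3 kcal/mol in electronic energy between the separate, relaxed molecules of the two sides at ωB97M-V/def2-TZVP//B3LYP-D3(BJ)/def2-SVP in the gas phase and a reaction energy of -72.5 kcal/mol in electronic energy between the separate, relaxed molecules of the two sides at ωB97X-D/def2-TZVP//B3LYP-D3(BJ)/def2-SVP in the gas phase.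

Last question: how far does each barrier stand from the geometry's own? Taking the four other levels in the same order, in electronic energy in the gas phase, the change from B3LYP-D3(BJ)/def2-SVP to B3LYP/def2-SVP//B3LYP-D3(BJ)/def2-SVP raises the barrier, counted from the separated molecules, by 5.5 kcal/mol. Next, in electronic energy in the gas phase, the change from B3LYP-D3(BJ)/def2-SVP to B3LYP-D3(BJ)/6-31G(d)//B3LYP-D3(BJ)/def2-SVP lowers the barrier, counted from the separated molecules, by 1.2 kcal/mol. For the third, in electronic energy in the gas phase, the change from B3LYP-D3(BJ)/def2-SVP to ωB97M-V/def2-TZVP//B3LYP-D3(BJ)/def2-SVP raises the barrier, counted from the separated molecules, by 12.3 kcal/mol. And for the fourth, in electronic energy in the gas phase, the change from B3LYP-D3(BJ)/def2-SVP to ωB97X-D/def2-TZVP//B3LYP-D3(BJ)/def2-SVP raises the barrier, counted from the separated molecules, by 11.6 kcal/mol.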